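`O=[c:5]1[o:6][c:1](-c2ccc(Cc3ccccc3)cc2)[n:9][s:2]1`

The bonds to break are C1-O6 and S2-C5, in this reaction: `O=[c:5]1[o:6][c:1](-c2ccc(Cc3ccccc3)cc2)[n:9][s:2]1>>O=[C:5]=[O:6].c1ccc(Cc2ccc([C:1]#[N+:9][S-:2])cc2)cc1`. As drawn, from left to right, this step is a loss of carbon dioxide from a 1,3,4-oxathiazol-2-one to a nitrile sulfide.

Take the left side as you would a scheme on the board. It is one molecule, built on a five-membered ring of two carbons, one oxygen, one nitrogen and one sulfur. Going round, the ring runs C5, O6, C1, N9, S2 and back to C5. C5 is a carbonyl carbon, with its carbonyl oxygen outside the ring and with O6 and S2 as its ring neighbours. C1 has O6 and N9 as ring neighbours and carries the substituent, a benzene ring with a benzyl group para to the point of attachment. The reactant has no formal charges.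

Cutting C1-O6 and S2-C5 splits the ring into two pieces, one with C5 and O6, the other with C1, N9 and S2. No two atoms that were apart on the left are joined on the right, and the right side has two molecules. One is carbon dioxide, with C5 as its central carbon. C5-O6 is a single bond in the ring and rises to a double bond in this product. The other is the nitrile sulfide, an open chain of C1, N9 and S2 on the benzene ring. C1-N9 is drawn as a triple bond there. S2 is the end atom of the chain, with N9 as its one neighbour. N9 bears a formal positive charge and S2 a formal negative charge.

Reaction energies are differences between the separate, relaxed molecules of the two sides; both levels are run on one set of geometries, from B3LYP-D3(BJ)/def2-SVP; all energies are electronic energies in the gas phase. From B3LYP/def2-SVP to B3LYP-D3(BJ)/def2-SVP this step's reaction energy goes from 9.7 kcal/mol to 14.5 kcal/mol: the reaction energy shifts by +4.8 kcal/mol. In this class, with 261 steps counted, the shift has a median of +4.8 kcal/mol, eight of ten from +4.5 kcal/mol to +5.3 kcal/mol; among those counted, this step lies inside that span. Given a further step of the class, its reaction energy at B3LYP/def2-SVP plus 4.8 kcal/mol stands for the one at B3LYP-D3(BJ)/def2-SVP, allowing 0.5 kcal/mol (how far the span above reaches from its median); what the margin covers is the shift's spread among the counted steps, not the error of either level. Worked on this step, 9.7 kcal/mol plus 4.8 kcal/mol makes 14.5 kcal/mol: the value at B3LYP-D3(BJ)/def2-SVP, to the tenth.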